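Question: in the step `c1ccc([N+:7](=[CH2:6])[O-:3])cc1.C1COC([C:5]#[CH:9])O1>>c1ccc([N:7]2[CH2:6][CH:9]=[C:5](C3OCCO3)[O:3]2)cc1`, which bonds change, how far have they come at the transition state, and how high is the barrier?

The ring of atoms in which the bonds change has five members: O3, N7 and C6 from one molecule, C5 and C9 from the other. Partner A is `[CH2:6]=[N+:7]([O-:3])c1ccccc1`, which bears O3, C6 and N7, and partner B is `[CH:9]#[C:5]C1OCCO1`, which bears C5 and C9. The step drawn here, read from left to right, is a 1,3-dipolar cycloaddition of a nitrone to an alkyne.

In partner A, N7 carries the phenyl group and a formal positive charge. It is double-bonded to the methylene end C6 and single-bonded to O3, which carries a formal negative charge. In partner B, a triple bond joins C5 and C9; C5 bears the dioxolane ring and C9 bears a hydrogen.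

Two bonds form: C6-C9 and O3-C5. In the drawn product, C6-N7 drops to a single bond and N7 bears no formal charge. C9-C5 is drawn there as a double bond. N7-O3 is drawn single on both sides.

How far apart are the atoms of the new bonds at the saddle point? The optimised structure has 2.22 Å for C6-C9 and 2.17 Å for O3-C5 at the transition state. At the other end of the path stand C6-C9 measuring 1.51 Å at the product end of the path and O3-C5 measuring 1.37 Å.

How far has each bond come in electronic terms? Here charges are IAO charges and bond orders are Wiberg bond orders in the IAO basis, at B3LYP-D3(BJ)/def2-SVP. In the calculation, C6-C9 stands at 32% of its change in bond order at the transition state, and O3-C5 stands at 25% of its change in bond order. For the three remaining bonds of the ring, the saddle point has a bond order of 1.39 for C6-N7, a bond order of 2.53 for C9-C5 and a bond order of 1.23 for N7-O3.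

Where does this structure lie between reactant and product, and does one stage carry both new bonds? The transition state is early. The path has a single stage, with a synchronicity of 0.88 at the transition state.

Which partner gives electrons on the way up? Partner A has given up 0.03 e of charge at the transition state, and partner B has taken up 0.03 e of charge at the transition state.

How high is the climb, and where does the step end? Unless the sentence names something else, read every energy as free energy (harmonic, 1 atm) at PBE0-D3(BJ)/def2-TZVP on geometries from B3LYP-D3(BJ)/def2-SVP in the gas phase and every barrier as measured from the complex of the two partners. The calculation gives a barrier of 12.1 kcal/mol at PBE0-D3(BJ)/def2-TZVP//B3LYP-D3(BJ)/def2-SVP in the gas phase, in free energy (harmonic, 1 atm), above the complex of the two partners. The step ends with a reaction energy of -48.3 kcal/mol at PBE0-D3(BJ)/def2-TZVP//B3LYP-D3(BJ)/def2-SVP in the gas phase, in free energy (harmonic, 1 atm), between the minima at the two ends of the path.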